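Read off the drawn reactant `C/[CH:9]=[CH:1]/[O:6][CH2:7][CH:2]=[CH2:4]`, an oxygen atom, O6, links two three-atom fragments. On one side stands a vinyl unit, C1 and C9, with a methyl group on C9. On the other side stands an allyl unit, C7, C2 and C4, which carries only hydrogen atoms. In the product `C[C@@H:9]([CH2:4][CH:2]=[CH2:7])[CH:1]=[O:6]` the methyl-bearing C9 is a stereocentre next to an aldehyde group. Two bonds change as drawn in their connectivity: C9-C4 forms and O6-C7 breaks. The remaining four bonds shift around them. C1-O6 rises to a double bond, C7-C2 rises to a double bond, C9-C1 drops to a single bond, and C2-C4 drops to a single bond. The six reacting atoms form a ring at the transition state, and the shape followed in this case is the chair.

From the structures alone, a forecaster expected all six changes to pass through one cyclic transition state with no intermediate. The forecaster reasoned that the oxygen lone pair would support cationic character developing on the allyl fragment (a mistake, since that lone pair is conjugated with the vinyl unit and O6 is leaving the allyl fragment), and that the ether bond would be weaker than the forming bond is strong. It therefore expected the cleavage of O6-C7 to run ahead of the closing of C9-C4. The forecaster argued that exchanging an enol ether for a carbonyl group should give a large driving force, and that this should push the transition state toward the reactant side. The forecaster thought that one methyl group on the vinyl terminus would change the barrier little against the parent system, so it expected a height typical of alkyl-substituted allyl vinyl ethers.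

Two conventions are needed to follow the path. For energies, barriers are counted from the minimum at the reactant end of the path; unless something else is named they are given in electronic energy, in the gas phase, at B3LYP-D3(BJ)/def2-SVP. For the bonding, the charges are IAO charges and the bond orders are of Wiberg's kind, in the IAO basis.

The place to look on the reactant side of the summit is the pair of bonds that open and close the ring: at 26% of the stretch of the path in which the bonds change the electronic energy at B3LYP-D3(BJ)/def2-SVP in the gas phase is 22.3 kcal/mol above the minimum at the reactant end of the path, with C9-C4 at 2.48 Å (bond order 0.16), O6-C7 at 1.74 Å (0.65). The next question is where the summit itself stands, and the calculation gives that the transition state lies at 40% of the stretch of the path in which the bonds change. On its position: the blind forecast that the transition state would be early does not hold: judged by how far the bond changes have come, the transition state is central.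

The height of that summit comes out of the calculation as a barrier of 25.3 kcal/mol in electronic energy above the minimum at the reactant end of the path at B3LYP-D3(BJ)/def2-SVP in the gas phase. On the same geometry, the second level gives a barrier of 30.4 kcal/mol in electronic energy above the minimum at the reactant end of the path at ωB97M-V/def2-TZVP//B3LYP-D3(BJ)/def2-SVP in the gas phase. As for the height: the blind forecast of 27.0 kcal/mol for the barrier in electronic energy above the minimum at the reactant end of the path at B3LYP-D3(BJ)/def2-SVP in the gas phase came out 1.7 kcal/mol too high, which counts as a hit.

Beyond the summit the same two distances remain the thing to watch, now on the product side: at 50% of the stretch of the path in which the bonds change the electronic energy at B3LYP-D3(BJ)/def2-SVP in the gas phase is 24.0 kcal/mol above the minimum at the reactant end of the path, with C9-C4 at 2.25 Å (bond order 0.43), O6-C7 at 2.03 Å (0.30). How the two bonds stand against one another can be asked in two ways. At the saddle point, at the transition state, C9-C4 is less advanced than O6-C7. Along the whole stretch, O6-C7 reaches half of its change at 38% of the stretch of the path in which the bonds change, and C9-C4 reaches half of its change at 55% of that stretch. On the sequence: the blind forecast that O6-C7 would change before C9-C4 along the path has the numbers leaning in its favour: they put O6-C7 ahead, though not by enough on every measure for a firm call.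

What remains is the form of the profile as a whole: the forecast that the path would run in one stage holds: the path runs in one stage.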